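What does this step do to its atoms, and how much should I allow on its barrier?

Look at the groups on the reacting atoms in `O[C:6](CO[CH:2](O)[OH:9])=[O:4]>>O[CH:6](CO[C:2](O)=[O:9])[OH:4]`: C2 carries H2 and three oxygens, and C6 is the carbon of a carboxylic acid group. This step is classed by the bonds that change in it: a carbon-hydrogen bond forms, a hydrogen-oxygen bond forms, a carbon-hydrogen bond breaks, a hydrogen-oxygen bond breaks, a carbon-oxygen single bond becomes a double bond and a carbon-oxygen double bond becomes a single bond; the other members are steps that start from one molecule, taken from two public data sets and computed anew, that share this pattern. In the steps of one class the same bonds change and the same ones share an atom; the members have at most 10 non-hydrogen atoms.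

Of the three oxygens on C2, O9 is a hydroxyl oxygen with H9 on it, the second belongs to another hydroxyl group, and the third is an ether oxygen. That ether oxygen leads through a methylene group to C6, whose double bond goes to O4 and which also bears the hydroxyl group of the acid. Two hydrogens cross from one end of the molecule to the other: C2-H2 breaks and C6-H2 forms, while O9-H9 breaks and O4-H9 forms. C2-O9 rises to a double bond, and C6-O4 drops to a single bond. At the saddle point, C2, H2, C6, O4, H9 and O9 make up a ring of six atoms. In the product, `[O:9]=[C:2](O)OC[CH:6](O)[OH:4]`, C2 is a carbonyl carbon with no hydrogen on it, and C6 carries the former H2 and two hydroxyl groups, one of them on O4.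

Geometries from B3LYP-D3(BJ)/def2-SVP; on them electronic energies in the gas phase, barriers from the minimum at the reactant end of the path. This step's barrier reads 47.4 kcal/mol at M06-2X/def2-TZVP and 46.5 kcal/mol at ωB97M-V/def2-TZVP, a move by -0.9 kcal/mol. The class's own record, 80 steps computed alike: a median move of -0.9 kcal/mol, eight of ten from -1.5 kcal/mol to -0.3 kcal/mol: this step lies inside that span. The barrier at ωB97M-V/def2-TZVP of a next step computed alike is estimated by its barrier at M06-2X/def2-TZVP with the class's median added, give or take 0.6 kcal/mol: the sum lay that near in eight of ten or more of the steps counted. Left as it stands, this step's 47.4 kcal/mol at M06-2X/def2-TZVP lies 0.9 kcal/mol from its barrier at ωB97M-V/def2-TZVP; adding the median gives 46.5 kcal/mol and leaves 0.0 kcal/mol: within the allowance. The 80 steps counted include this step.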